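`C1CC1[C:6](COC/[CH:4]=[CH:8]/[CH:2]=[CH2:3])=[CH2:7]`

Start with what sits where on the left-hand side. C6 carries the cyclopropyl group, and its double bond runs out to C7, a bare methylene end. A tether of a methylene, an oxygen and a second methylene links C6 to C4. C4 carries that tether and one hydrogen, and it starts the diene, which runs on through C8 and C2 to C3, another methylene end. The step as drawn is `C1CC1[C:6](COC/[CH:4]=[CH:8]/[CH:2]=[CH2:3])=[CH2:7]>>C1CC1[C@@:6]12COC[C@H:4]1[CH:8]=[CH:2][CH2:3][CH2:7]2`. Two bonds form, C3-C7 and C4-C6. C2-C8 rises to a double bond, while C3-C2, C8-C4 and C7-C6 each drop to a single bond. The product carries a five-membered ring holding the oxygen, fused to a six-membered carbon ring. The step drawn here, read from left to right, is an intramolecular Diels-Alder reaction.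

The forecaster thought the lack of any activating group would make the climb harder, and it reasoned that the three-atom tether would help only in part. The forecaster expected the trans ring fusion and the new quaternary carbon at C6 to add to the cost. It reasoned that the cyclopropyl group would favour keeping C6 comparatively free. It reasoned that the methylene ends C3 and C7 would come together first, and that C4-C6 would lag. Both bonds should still form in a single event through one transition state, with no intermediate. The forecaster judged that the transition state would sit midway between reactant and product.

Now for the calculation. The level is B3LYP-D3(BJ)/def2-SVP in the gas phase, the energies are given in electronic energy and a barrier is counted from the minimum at the reactant end of the path, unless something else is named. The charges are IAO charges and the bond orders are of Wiberg's kind, in the IAO basis. Begin with the distances across C3-C7 and C4-C6: the point at 26% of the stretch of the path in which the bonds change has an electronic energy at B3LYP-D3(BJ)/def2-SVP in the gas phase of 14.5 kcal/mol above the minimum at the reactant end of the path, with 2.52 Å for C3-C7 (bond order 0.14), 2.45 Å for C4-C6 (0.12).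

Where does the transition state lie? 48% of the stretch of the path in which the bonds change lies before the transition state. On its position, the blind forecast that the transition state would be central does not hold: at the transition state the two forming bonds stand, on average, at 36% of their change in bond order; under 40% counts as early and over 60% as late, so it is early; the per cent of the stretch measures something else, the place on the way.

How high is the pass? The climb comes out as a barrier of 23.4 kcal/mol at ωB97M-V/def2-TZVP//B3LYP-D3(BJ)/def2-SVP in the gas phase, in electronic energy, above the minimum at the reactant end of the path. Beside it stands a barrier of 19.1 kcal/mol at B3LYP-D3(BJ)/def2-SVP in the gas phase, in electronic energy, above the minimum at the reactant end of the path. The blind forecast of 27.0 kcal/mol for the barrier in electronic energy above the minimum at the reactant end of the path at B3LYP-D3(BJ)/def2-SVP in the gas phase came out 7.9 kcal/mol too high.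

Do the two bonds change together or one after the other? C3-C7 is half changed at 54% of the stretch of the path in which the bonds change, and C4-C6 is half changed at 59% of that stretch. The blind forecast that C3-C7 would change before C4-C6 along the path has most of the numbers leaning its way: C4-C6 is the shorter distance early on, but the half-change points and the bond orders put C3-C7 ahead, though not by enough on every measure for a firm call. As for the form of the path, the forecast that the path would run in one stage holds: the path runs in one stage.

Back at C3-C7 and C4-C6, the point at 49% of the stretch of the path in which the bonds change has an electronic energy at B3LYP-D3(BJ)/def2-SVP in the gas phase of 19.2 kcal/mol above the minimum at the reactant end of the path, with 2.22 Å for C3-C7 (bond order 0.42), 2.23 Å for C4-C6 (0.33). The path goes on beyond the point at 49% of that stretch: the energy there is still 48.0 kcal/mol above the minimum at the product end of the path. The calculation gives a -28.8 kcal/mol reaction energy at B3LYP-D3(BJ)/def2-SVP in the gas phase, in electronic energy, between the minima at the two ends of the path.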